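The reactant `C[N:5]1[CH2:7][C@@H:4](C(F)(F)F)[C:3]1=O` is a ring of four atoms. N5 carries a methyl group and is joined to the methylene carbon C7 and to the carbonyl carbon C3. C4 bears the trifluoromethyl group and one hydrogen, and it links C7 with C3.

What must happen to reach `C[N:5]=[C:3]=O` and `[CH2:7]=[CH:4]C(F)(F)F`? C4-C3 breaks and C7-N5 breaks. C4-C7 rises to a double bond, and N5-C3 rises to a double bond. The ring thus falls into two unsaturated fragments, as written in `C[N:5]1[CH2:7][C@@H:4](C(F)(F)F)[C:3]1=O>>C[N:5]=[C:3]=O.FC(F)(F)[CH:4]=[CH2:7]`.

What would one expect from the drawing alone? The forecaster reasoned that a fully synchronous cleavage of two ring bonds is disfavoured by the orbitals, so that the path should be strongly uneven. It reasoned that the lone pair on nitrogen could push toward C3 and so assist the departure of C7. The forecaster thought that the trifluoromethyl group would disfavour electron deficiency at C4, so that C7 should carry it. C7-N5 was therefore expected to lengthen ahead of C4-C3, and the cleavage of C4-C3 was expected to finish in a second, descending stage. The transition state should sit midway along the path, in the forecaster's view. The forecaster argued that the ring only partly offsets the cost of the cleavage, and it expected the conjugation of the carbonyl group to be lost without compensation until far along the path. A costly cleavage was what it guessed.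

Two conventions are needed to follow the path. For the energies, unless something else is named, an energy here is an electronic energy at B3LYP-D3(BJ)/def2-SVP in the gas phase, and a barrier is counted from the minimum at the reactant end of the path. For the bonds, by bond order is meant the Wiberg bond order in the IAO basis, by charge the IAO charge.

Where do the two ring bonds stand near the start of the stretch? 2% into the stretch of the path in which the bonds change, the electronic energy at B3LYP-D3(BJ)/def2-SVP in the gas phase stands at 16.9 kcal/mol above the minimum at the reactant end of the path; C4-C3 is 1.60 Å long (bond order 0.85), C7-N5 is 1.65 Å long (0.91).

The next place to look at the same two bonds is the middle of the stretch. 50% into that stretch the energy stands at 54.3 kcal/mol; C4-C3 is 1.92 Å long (bond order 0.54), C7-N5 is 2.01 Å long (0.55).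

Where on this stretch is the top? The transition state lies at 66% of the stretch of the path in which the bonds change. On its position, the blind forecast that the transition state would be central does not hold: judged by how far the bond changes have come, the transition state is late.

Do the two bonds go one by one? C7-N5 reaches half of its change at 54% of the stretch of the path in which the bonds change, and C4-C3 reaches half of its change at 57% of that stretch. Now the sequence: the blind forecast that C7-N5 would change before C4-C3 along the path stays open: the calculation does not settle it.

What of the form of the path as a whole? The forecast that the path would run in two stages does not hold: the path has a single stage.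

How high is the top? The path's own summit amounts to a 58.9 kcal/mol barrier in electronic energy above the minimum at the reactant end of the path at B3LYP-D3(BJ)/def2-SVP in the gas phase. On the same geometries, the second level yields a 60.6 kcal/mol barrier in electronic energy above the minimum at the reactant end of the path at ωB97M-V/def2-TZVP//B3LYP-D3(BJ)/def2-SVP in the gas phase. The blind forecast of 62.0 kcal/mol for the barrier in electronic energy above the minimum at the reactant end of the path at B3LYP-D3(BJ)/def2-SVP in the gas phase lies 3.1 kcal/mol over the calculated value.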